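`C[CH:7]=[N+:8]=[N-:2].C[C:5]#[C:6]C>>C[C@@H:7]1[N:8]=[N:2][C:6](C)=[C:5]1C`

`CN(C)C(=O)[CH:7]=[N+:8]=[N-:2].C[C:5]#[C:6]C>>CN(C)C(=O)[C@@H:7]1[N:8]=[N:2][C:6](C)=[C:5]1C`

As drawn, from left to right, either reaction is a 1,3-dipolar cycloaddition of a diazo compound to an alkyne.

Both reactions use the same alkyne and the same three reacting atoms of the diazo group. In the alkyne, C5 and C6 are joined by the triple bond, and each carries one methyl group. The diazo unit is a chain of C7, N8 and N2, with a formal plus charge on N8 and a formal minus charge on N2; C7 also bears one hydrogen. Two new bonds form in both reactions: C7-C5 and N2-C6. C7-N8 drops to a single bond, and C5-C6 goes from a triple to a double bond. Nothing breaks as drawn. The two diazo compounds differ in one group, and it sits directly on C7, an atom that gains a bond. In the methyl member that group is a methyl. In the dimethylcarbamoyl member it is a carbonyl group joined to C7 through its carbon, and that carbon also carries a dimethylamino nitrogen. Each product is a neutral five-membered ring of C7, N8, N2, C6 and C5, with a nitrogen-nitrogen double bond and a carbon-carbon double bond. C7 is a ring carbon holding a hydrogen and the varied group, and the two alkyne methyl groups stay on C5 and C6.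

Two barriers that lie 1.0 kcal/mol or less apart count as too close to call; the numbers compared are electronic energies in the gas phase; for either member a barrier is the height above the separated molecules; both levels use one set of geometries, optimised at B3LYP-D3(BJ)/def2-SVP.

The barriers at B3LYP-D3(BJ)/def2-SVP are 15.0 kcal/mol for the methyl member and 18.3 kcal/mol for the dimethylcarbamoyl member; the methyl member's is the lower by 3.3 kcal/mol.

The methyl member comes to a barrier of 17.0 kcal/mol at B3LYP-D3(BJ)/def2-TZVP, the dimethylcarbamoyl member to one of 21.3 kcal/mol: the two lie 4.3 kcal/mol apart, and the methyl member has the lower barrier.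

The change from B3LYP-D3(BJ)/def2-SVP to B3LYP-D3(BJ)/def2-TZVP moves the methyl member's barrier by +2.0 kcal/mol and the dimethylcarbamoyl member's by +3.0 kcal/mol; with its sign, as the dimethylcarbamoyl member's barrier less the methyl member's, the gap reads +3.3 kcal/mol and then +4.3 kcal/mol: a move of 1.0 kcal/mol.

For the 407 pairs counted in this class, which 380 reactions make up, a single barrier moves by a median of 2.5 kcal/mol, the gap of a pair by a median of 0.4 kcal/mol, signs left aside; eight of ten gaps stay within 1.0 kcal/mol; 282 of the pairs have a gap that is called at B3LYP-D3(BJ)/def2-SVP: at B3LYP-D3(BJ)/def2-TZVP the order is kept in 247 of these, turned round in 1 and too close to call in 34; this pair is among those counted.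

As for a further pair of this class, take the gap at B3LYP-D3(BJ)/def2-SVP as the estimate of the gap at B3LYP-D3(BJ)/def2-TZVP, usually to within 1.0 kcal/mol; the barriers themselves move at least twice as far: 2.5 kcal/mol in the median against 0.4 kcal/mol; none of these numbers says how accurate either level is.

This pair's gap moves by 1.0 kcal/mol, within the allowance of 1.0 kcal/mol; and the order stands: the lower barrier is the methyl member's at B3LYP-D3(BJ)/def2-SVP and at B3LYP-D3(BJ)/def2-TZVP.

How often such an estimate holds was counted on some computed cases of the class; for further cases it may hold less often.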